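`C1CC([CH2:2][C@@H:7](c2ccc(S(C3CC3)(=O)=O)cc2)[C:1]([NH:4][c:6]2sc(Br)c(C(C)C)n2)=[O:3])CCO1`

Rings first: a thiazole, a benzene ring, a cyclopropane and a tetrahydropyran, with no fusion anywhere. The thiazole carries a bromine and an isopropyl group on neighbouring carbons, and its carbon between nitrogen and sulfur, C6, is bonded to the amide nitrogen N4. The benzene ring is bonded to C7 and, at the opposite ring position, to a sulfonyl group, which holds the cyclopropane. The tetrahydropyran hangs from C2, a methylene bonded to the stereocentre C7, and C7 is bonded to the carbonyl carbon C1. Here is the whole thing, with labels: `C1CC([CH2:2][C@@H:7](c2ccc(S(C3CC3)(=O)=O)cc2)[C:1]([NH:4][c:6]2sc(Br)c(C(C)C)n2)=[O:3])CCO1`.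

What happens here is a turn around the bond from carbon to nitrogen of an N-aryl amide. On the carbon end of that bond sit O3 and C7; on the nitrogen end sit H4 and the thiazole, through C6. The neural network potential OrbMol v2 yielded both energies and geometries. Notes to self before reading on: Which group faces O3 at each end of the motion? Does N4 stay planar on the way over? Does C1-N4 stretch at the top, and does C1-O3 respond? Does the arm at C7 sit still or join in? What does the crossing cost, and is the end point level with the start?

Sides and torsions come first. At the outset C6 stands on the side of O3, and at the finish H4 does. The torsion angle O3-C1-N4-H4 goes from about 180° at the outset to 70° at the top and to about 10° at the finish. The torsion O3-C1-N4-C6 reads -60° at the top, against about 0° at the outset and about 175° at the finish. At the top C6 and H4 straddle the carbonyl plane and lean toward O3.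

Now the bonds and the nitrogen. C1-N4 moves from 1.37 Å at the outset to 1.46 Å at the top and to 1.38 Å at the finish. C1-O3 goes from 1.22 Å through 1.20 Å at the top to 1.21 Å. C1-C7 is 1.52 Å at the outset, 1.51 Å at the top and 1.52 Å at the finish. At the outset the angle sum at N4 is 360°, at the top about 340°, at the finish 359°. A turn about C1-C7 comes with the motion. At the top the torsion angle N4-C1-C7-C2 comes to 69°; it is about 145° at the outset and about 140° at the finish.

The potential approximates ωB97M-V/def2-TZVPD. On to the energies. The scale is gas-phase electronic energy, from the first minimum. The path runs over a saddle point 19.5 kcal/mol above the start and leaves a barrier of 13.7 kcal/mol for the way back. The barrier belongs to a single initial conformer. The step ends 5.8 kcal/mol above its start. Just one of the two paths over the top was computed.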